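Start with what you can read off the drawing. In `C[CH2:4][OH:5]`, C4 carries a methyl group, H4 and the oxygen O5, and H5 sits on O5. In `COC[C:6](C(F)F)=[O:9]`, C6 is double-bonded to O9, and its two other neighbours are a difluoromethyl group and a methoxymethyl arm. The drawn change runs `C[CH2:4][OH:5].COC[C:6](C(F)F)=[O:9]>>C[CH:4]=[O:5].COC[C@@H:6](C(F)F)[OH:9]`. As drawn, from left to right, this step is an uncatalysed transfer of two hydrogens from an alcohol to a carbonyl group. What must happen? H4-C6 and H5-O9 form, while H4-C4 and O5-H5 break. C4-O5 rises to a double bond, and C6-O9 drops to a single bond. So H4 moves from carbon to carbon, and H5 moves from oxygen to oxygen.

What would you expect from these structures alone? The forecaster pictured C4, H4, C6, O9, H5 and O5 in one cyclic arrangement at the saddle. With a single saddle and no intermediate, the path should run in one stage. The forecaster expected the missing catalyst to push the barrier up and the difluoromethyl group beside C6 to bring it down somewhat. A proton should pass between two oxygens more easily than a hydride between two carbons. The forecaster concluded that O5-H5 would change before H4-C4. The saddle should sit near the middle of the hydride path, which the forecaster judged central.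

Now walk along the path. What follows is electronic energy at B3LYP-D3(BJ)/def2-SVP in the gas phase, with each barrier counted from the complex of the two partners, wherever nothing else is named. By bond order is meant the Wiberg bond order in the IAO basis, by charge the IAO charge. Keep your eye on H4 and H5. The point at 3% of the stretch of the path in which the bonds change has an electronic energy at B3LYP-D3(BJ)/def2-SVP in the gas phase of 10.1 kcal/mol above the complex of the two partners, with 1.88 Å for H4-C6 (bond order 0.06), 1.70 Å for H5-O9 (0.09), 1.11 Å for H4-C4 (0.87), 0.98 Å for O5-H5 (0.78). Now read H4-C6, H5-O9, H4-C4 and O5-H5 once more. The point at 50% of that stretch has an energy of 24.6 kcal/mol, with 1.35 Å for H4-C6 (bond order 0.42), 1.28 Å for H5-O9 (0.34), 1.32 Å for H4-C4 (0.49), 1.11 Å for O5-H5 (0.53). At 50% of that stretch the path is not yet at its end: the energy there lies 33.2 kcal/mol above the minimum at the product end of the path. The calculation gives a reaction energy of -8.6 kcal/mol at B3LYP-D3(BJ)/def2-SVP in the gas phase, in electronic energy, between the minima at the two ends of the path.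

How high is the climb? You get a barrier of 29.8 kcal/mol at ωB97M-V/def2-TZVP//B3LYP-D3(BJ)/def2-SVP in the gas phase, in electronic energy, above the complex of the two partners, and a barrier of 24.7 kcal/mol at B3LYP-D3(BJ)/def2-SVP in the gas phase, in electronic energy, above the complex of the two partners. The blind forecast of 36.0 kcal/mol for the barrier in electronic energy above the complex of the two partners at B3LYP-D3(BJ)/def2-SVP in the gas phase turned out 11.3 kcal/mol too high.

Where does the transition state lie? The blind forecast that the transition state would be central holds: early or late is judged here by the bond orders: on average the four forming and breaking bonds have come 49% of their way at the transition state (early under 40%, late over 60%), which makes it central; the place on the way, in per cent of the stretch, is a second measure. And the number of stages? The blind forecast that the path would run in one stage holds: the path runs in one stage. Do the bonds change together or one after the other? The forecast that O5-H5 would change before H4-C4 along the path stays open: the calculation does not settle it. O5-H5 is half changed at 54% of the stretch of the path in which the bonds change, and H4-C4 is half changed at 51% of that stretch.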